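Which groups sit on or next to the reacting atoms in `Clc1ccc([C:5]#[N+:8][S-:6])cc1.CO[CH:2]=[CH2:4]>>CO[C@H:2]1[C:5](c2ccc(Cl)cc2)=[N:8][S:6][CH2:4]1`? C5 carries a para-chlorophenyl ring and is triply bonded to N8, which bears a formal positive charge. S6 is bonded to N8 alone and bears a formal negative charge. In the other reactant, C2 carries a methoxy group through its oxygen and also one hydrogen. C4 is a methylene end with two hydrogens and no other group, and a double bond joins C2 and C4.

Which atoms end up joined? In the product `CO[C@@H:2]1[CH2:4][S:6][N:8]=[C:5]1c1ccc(Cl)cc1`, C5 is bonded to C2 and S6 is bonded to C4. The carbon that carries the aryl ring meets the carbon that carries the methoxy group, and the sulfur meets the methylene end. Two bonds form, C5-C2 and S6-C4, in the same step.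

What becomes of the bonds already there? C5-N8 drops to a double bond, and C2-C4 drops to a single bond. Neither of them breaks: C5 and N8 stay bonded, as do C2 and C4. The formal charges on N8 and S6 are absent from the product as drawn.

What does the new skeleton look like? Walking round from C2, the path runs through C5, N8, S6 and C4 and back to C2, which gives a ring of five atoms. S6 and N8 are neighbours in this ring, and the para-chlorophenyl ring stays outside it on C5. C2 keeps its methoxy group and its hydrogen and is drawn as a stereocentre of one configuration. C4 is now a ring methylene between S6 and C2.

How high is the saddle point between the reacting pair and this ring?

Energies are electronic, at B3LYP-D3(BJ)/def2-SVP; the barrier is counted from the complex of the two partners; each number in a solvent rests on single points at the gas-phase geometries and is set against the gas phase; 0.5 kcal/mol or less counts as about the same. For this ring closure, the calculation finds a barrier of 16.5 kcal/mol in the gas phase.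

With the conductor-like model, acetonitrile raises the barrier by 1.2 kcal/mol; toluene raises it by 0.6 kcal/mol. With SMD, acetonitrile raises the barrier by 1.2 kcal/mol; toluene raises it by 0.8 kcal/mol. The conductor-like model and SMD lie within 0.5 kcal/mol of each other in the barrier, for each solvent.

The charges are IAO charges. The labelled atoms are C2 and C4 of the double bond that bears the methoxy group, and C5, N8 and S6 of the chain that bears the para-chlorophenyl ring; at them C5-C2 and S6-C4 form, C5-N8 drops to a double bond and C2-C4 drops to a single bond. The labelled atoms bear about as much charge, whatever its sign, at the transition state as at the reactant end of the path. In every 100 steps computed alike whose labelled atoms bear about as much charge, signs aside, at the transition state, acetonitrile in the conductor-like model lowers the barrier in 48, raises it in 17 and leaves it about the same in 35: this step belongs to the 17 with the higher barrier; in SMD acetonitrile raises this step's barrier.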